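Let us start with what the drawing itself tells us. One molecule, `FC(F)(F)[C:7]#[N+:4][O-:3]`, is a chain of three reacting atoms: C7, N4 and O3. C7 carries the trifluoromethyl group, N4 is drawn with a positive formal charge, and O3 at the end with a negative one. The other molecule, `CN(C)/[CH:9]=[CH:5]/C#N`, has a double bond between C9 and C5. C9 bears the dimethylamino group, C5 bears the cyano group, and the two groups stand on opposite sides of that double bond.

Now we look at the product, `CN(C)[C@H:9]1[C:7](C(F)(F)F)=[N:4][O:3][C@@H:5]1C#N`, and read off what has to happen. C7-C9 forms and O3-C5 forms, so two new bonds join the ends of the three-atom chain to the two alkene carbons. The triple bond C7-N4 is drawn as a double bond in the product. C9-C5 drops to a single bond. The product holds a ring of five members, with the dimethylamino group next to the carbon that carries the trifluoromethyl group, and the cyano group next to the oxygen. At the saddle point, the reacting atoms form a ring of five atoms.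

The saddle point and the minima on both sides are optimised at B3LYP-D3(BJ)/def2-SVP in the gas phase; each further level is a single point on those structures. What we want to know at the board is this: how high is the barrier for this step, and how much does the answer depend on the level that we name with it? What does a change of basis set alone do, what does another functional with the same basis set do, and what happens when both are changed?

Our convention for the board is this: unless something else is named, an energy here is an electronic energy at B3LYP-D3(BJ)/def2-SVP in the gas phase, and a barrier is counted from the separated molecules.

We take the shifts one at a time, beginning with the change of basis set. For this saddle point, going from B3LYP-D3(BJ)/def2-SVP to B3LYP-D3(BJ)/6-31G(d)//B3LYP-D3(BJ)/def2-SVP, in electronic energy in the gas phase, lowers the barrier, counted from the separated molecules, by 2.7 kcal/mol. Next we keep the basis set and exchange the functional, and the calculation finds that going from B3LYP-D3(BJ)/def2-SVP to PBE0-D3(BJ)/def2-SVP//B3LYP-D3(BJ)/def2-SVP, in electronic energy in the gas phase, raises the barrier, counted from the separated molecules, by 1.1 kcal/mol. With both exchanged, going from B3LYP-D3(BJ)/def2-SVP to ωB97M-V/def2-TZVP//B3LYP-D3(BJ)/def2-SVP, in electronic energy in the gas phase, raises the barrier, counted from the separated molecules, by 6.0 kcal/mol.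

Now we write the barriers themselves beside each other, in the same order of levels: keeping the structures of the saddle point and of the minima on both sides as B3LYP-D3(BJ)/def2-SVP gave them, the barrier in electronic energy above the separated molecules in the gas phase is 12.5 kcal/mol at B3LYP-D3(BJ)/def2-SVP, 9.8 kcal/mol at B3LYP-D3(BJ)/6-31G(d), 13.6 kcal/mol at PBE0-D3(BJ)/def2-SVP and 18.5 kcal/mol at ωB97M-V/def2-TZVP.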